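Take the reaction as drawn and ask what sits on or next to the reacting atoms: `C/[N+:6]([CH2-:1])=[CH:8]/C#N.C[C:2](C)=[CH2:7]>>C[N:6]1[CH2:1][C:2](C)(C)[CH2:7][C@@H:8]1C#N`. As drawn, from left to right, this step is a 1,3-dipolar cycloaddition of an azomethine ylide to an alkene.

What does the ylide carry? Its nitrogen, N6, bears a methyl group and a formal plus charge. On one side N6 is bonded to C1, a methylene end with a formal minus charge. On the other side a double bond joins N6 to C8, and C8 carries one hydrogen and the cyano group. And the alkene? There you have C7, a methylene end, double-bonded to C2, and C2 carries two methyl groups.

Now the product side: what do you find there? You find one molecule, a five-membered ring of one nitrogen and four carbons, with no formal charge. Which bonds are new? C8-C7 forms, joining the cyano-bearing carbon of the ylide to the methylene end of the alkene. C1-C2 forms, joining the methylene end of the ylide to the alkene carbon with the two methyl groups. Which bonds are gone? No bond breaks outright as drawn: C7-C2 drops to a single bond, and the double bond at N6 is drawn single in the product. C8 is drawn there as a stereocentre of defined configuration.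

By reaction energy is meant the difference between the separate, relaxed molecules of the two sides; the energies are electronic, in the gas phase; one set of geometries, optimised at B3LYP-D3(BJ)/def2-SVP, serves both levels. For this step the calculation gives a reaction energy of -54.9 kcal/mol at B3LYP-D3(BJ)/def2-SVP and of -48.1 kcal/mol at B3LYP-D3(BJ)/def2-TZVP: a shift of +6.8 kcal/mol. In this class, with 449 steps counted, shifts run from +5.9 kcal/mol to +8.0 kcal/mol in eight cases of ten, with a median of +6.7 kcal/mol; this step is among those counted and lies inside that span. For a further step in this class, add 6.7 kcal/mol to its reaction energy at B3LYP-D3(BJ)/def2-SVP to estimate the one at B3LYP-D3(BJ)/def2-TZVP, with a margin of 1.3 kcal/mol, that span's farthest reach from its median; such a margin covers the move from one level to the other and says nothing of the error left at the second. For this step the rule yields -54.9 kcal/mol plus 6.7 kcal/mol, that is -48.2 kcal/mol, against -48.1 kcal/mol at B3LYP-D3(BJ)/def2-TZVP, a gap of 0.1 kcal/mol, inside the margin. On the same geometries the more reliable ωB97M-V/def2-TZVP gives this step a reaction energy of -61.8 kcal/mol.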